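`C[Si:2](C)(C)[N:7](c1ccccc1)[CH:3]=[O:1]`

What path does the step below take, and how high is its barrier? As drawn, Si2 carries three methyl groups and is bonded to N7. N7 also bears a phenyl ring and the formyl carbon C3, and C3 is double-bonded to O1. The reaction is `C[Si:2](C)(C)[N:7](c1ccccc1)[CH:3]=[O:1]>>C[Si:2](C)(C)[O:1]/[CH:3]=[N:7]/c1ccccc1`. On the right-hand side Si2 stands on O1, C3 is double-bonded to N7, and N7 keeps its phenyl ring. Si2-O1 forms and Si2-N7 breaks. In the same step N7-C3 rises to a double bond and C3-O1 drops to a single bond. As drawn, from left to right, this step is a 1,3-shift of a silyl group from nitrogen to oxygen.

The forecaster reasoned that silicon would add a new ligand before losing an old one. It pictured a five-coordinate silicon with O1 and N7 in the apical positions (a mistaken placement: both are bonded to C3, so at most one of them can be apical). Si2-O1 should therefore change before Si2-N7. The forecaster reasoned that the formyl unit would have to rehybridise its pi system and that this would add to the barrier. Reactant and product were expected to lie close in energy, so the transition state should sit near the middle of the path. A single hypervalent arrangement at silicon should also give one smooth stage with no intermediate.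

Now the calculation. In it, barriers are counted from the minimum at the reactant end of the path; unless something else is named they are given in electronic energy, in the gas phase, at B3LYP-D3(BJ)/def2-SVP. The bond orders are of Wiberg's kind, in the IAO basis.

Take Si2 with its two neighbours, O1 and N7. 1% into the stretch of the path in which the bonds change, the electronic energy at B3LYP-D3(BJ)/def2-SVP in the gas phase stands at 7.5 kcal/mol above the minimum at the reactant end of the path; Si2-O1 is 2.65 Å long (bond order 0.06), Si2-N7 is 1.87 Å long (0.70).

Where does the transition state lie? The transition state comes at 40% of the stretch of the path in which the bonds change. The blind forecast that the transition state would be central holds: judged by how far the bond changes have come, the transition state is central.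

How high is the saddle point? The climb comes out as a barrier of 20.2 kcal/mol in electronic energy above the minimum at the reactant end of the path at B3LYP-D3(BJ)/def2-SVP in the gas phase. Beside it stands a barrier of 18.6 kcal/mol in electronic energy above the minimum at the reactant end of the path at ωB97M-V/def2-TZVP//B3LYP-D3(BJ)/def2-SVP in the gas phase. On the height, the blind forecast of 27.0 kcal/mol for the barrier in electronic energy above the minimum at the reactant end of the path at B3LYP-D3(BJ)/def2-SVP in the gas phase lies 6.8 kcal/mol over the calculated value.

The two bonds at Si2 each have a midpoint on the stretch. Si2-O1 reaches half of its change at 38% of the stretch of the path in which the bonds change, and Si2-N7 reaches half of its change at 44% of that stretch. As for the sequence, the blind forecast that Si2-O1 would change before Si2-N7 along the path has the numbers leaning in its favour: they put Si2-O1 ahead, though not by enough on every measure for a firm call.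

The profile as a whole comes next. The forecast that the path would run in one stage holds: the path has a single stage.

Look once more at Si2 with O1 and N7. 98% into the stretch of the path in which the bonds change, the electronic energy at B3LYP-D3(BJ)/def2-SVP in the gas phase stands at 8.1 kcal/mol above the minimum at the reactant end of the path; Si2-O1 is 1.76 Å long (bond order 0.66), Si2-N7 is 2.67 Å long (0.07). The point at 98% of that stretch is not the path's end: its energy stands 5.5 kcal/mol above the minimum at the product end of the path. The calculation has a reaction energy in electronic energy between the minima at the two ends of the path at B3LYP-D3(BJ)/def2-SVP in the gas phase that comes to 2.6 kcal/mol.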